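Notes to self on the methyl-transfer step `[H]/[N:2]=[CH:9]\C=C.[OH:4][CH2:7][CH3:5]>>[O:4]=[CH2:7].C=C[CH:9]([NH2:2])[CH3:5]`.

Start with the drawn structures. The imine partner `[H]/[N:2]=[CH:9]\C=C` has N2 doubly bonded to C9, N2 carries one hydrogen, and C9 carries one hydrogen and a vinyl group. The other partner is ethanol, `[CH3:5][CH2:7][OH:4]`: O4 bears H4, O4 is joined to the methylene carbon C7, and C7 carries the methyl carbon C5. The products are formaldehyde `[CH2:7]=[O:4]` and the allylic amine `C=C[CH:9]([CH3:5])[NH2:2]`. Reading the labels across the arrow, C5-C9 forms and H4-N2 forms, while C7-C5 breaks and O4-H4 breaks. C7-O4 rises to a double bond and C9-N2 drops to a single bond. The atoms H4, O4, C7, C5, C9 and N2 make up a ring of six atoms at the transition state.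

What would one expect from the structures alone? The forecaster reasoned that a methyl group cannot bridge two carbons the way a hydrogen can. It reasoned that the methyl carbon must pass through a trigonal arrangement while partly bonded to both neighbours, so the barrier was expected to be very high. The forecaster thought that moving the proton is cheap and that moving the methyl group is expensive. H4 should therefore go over to N2 ahead of everything else, with H4-N2 expected to change before O4-H4. The forecaster pictured a transition state made up of the two carbon-carbon changes, with both product fragments expected to be largely developed there, so it should sit late. The profile was expected to run in two stages over a single saddle, proton transfer and then methyl transfer.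

Now the path itself. Conventions, so I do not mix them up afterwards: barriers are counted from the complex of the two partners; unless something else is named they are given in electronic energy, in the gas phase, at B3LYP-D3(BJ)/def2-SVP. Also, by bond order is meant the Wiberg bond order in the IAO basis.

The place to start looking is near the reactant end, where the thing to check is where H4 stands between O4 and N2 and how long C7-C5 already is: 26% into the stretch of the path in which the bonds change, the electronic energy at B3LYP-D3(BJ)/def2-SVP in the gas phase stands at 47.3 kcal/mol above the complex of the two partners; C5-C9 is 2.59 Å long (bond order 0.04), H4-N2 is 1.47 Å long (0.24), C7-C5 is 1.99 Å long (0.85), O4-H4 is 1.01 Å long (0.64).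

Next question: where is the top? In the calculation, the transition state lies at 48% of the stretch of the path in which the bonds change. The climb to it comes out as a barrier of 67.0 kcal/mol in electronic energy above the complex of the two partners at B3LYP-D3(BJ)/def2-SVP in the gas phase. A single-point recalculation on the same geometries gives a barrier of 74.3 kcal/mol in electronic energy above the complex of the two partners at ωB97M-V/def2-TZVP//B3LYP-D3(BJ)/def2-SVP in the gas phase. On the height, the blind forecast of 56.0 kcal/mol for the barrier in electronic energy above the complex of the two partners at B3LYP-D3(BJ)/def2-SVP in the gas phase was 11.0 kcal/mol too low. As for the position of the saddle, the blind forecast that the transition state would be late holds: judged by how far the bond changes have come, the transition state is late.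

Do the bonds change one after another? For the two carbon-carbon bonds, along the path C7-C5 changes before C5-C9. For the new N-H bond against the new carbon-carbon bond, along the path C5-C9 lags behind H4-N2. Concerning the two bonds to H4, the blind forecast that H4-N2 would change before O4-H4 along the path stays open: the calculation does not settle it. The forecast that the path would run in two stages does not hold: along the path the bonds change in one stage.

What remains is the product end, where the things to check are the length of C5-C9 and the distance of the formaldehyde fragment from the methyl carbon: 100% into the stretch of the path in which the bonds change, the electronic energy at B3LYP-D3(BJ)/def2-SVP in the gas phase stands at 33.4 kcal/mol above the complex of the two partners; C5-C9 is 1.73 Å long (bond order 0.91), H4-N2 is 1.02 Å long (0.87), C7-C5 is 2.67 Å long (0.03), O4-H4 is 1.82 Å long (0.05).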